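`COC[C-:1]([N+:8]#[C:3]C)[C:7](C)=[O:6]`

Methyl groups sit on C3 and on C7, and a methoxymethyl group sits on C1, in the step `COC[C-:1]([N+:8]#[C:3]C)[C:7](C)=[O:6]>>COC[c:1]1[n:8][c:3](C)[o:6][c:7]1C`. As drawn, from left to right, this step is a ring closure of a C-acyl nitrile ylide to an oxazole. The reactant on the left is an open chain. C1 bears the formal negative charge and is bonded to N8, which bears the formal positive charge and is joined to C3 by a triple bond. C1 also carries the acetyl group, whose carbonyl carbon is C7 and whose carbonyl oxygen is O6. The two formal charges stand on adjacent atoms, and the molecule is neutral overall. The product on the right is an oxazole, a five-membered ring of three carbons, one nitrogen and one oxygen, with no formal charge on any atom. C3-O6 is the one new bond, and it closes the ring; no bond is gone. The ring runs from C1 through N8, C3, O6 and C7 and back to C1. In the drawing with localised bonds, C7-O6 drops to a single bond, C1-C7 rises to a double bond, and C3-N8, a triple bond on the left, is a double bond on the right. A reaction energy is the difference between the reactant and the product, each at its lowest located minimum; the two levels differ in how the energy is computed, not in the structures: the geometries are those of B3LYP-D3(BJ)/def2-SVP; all energies are electronic energies in the gas phase. This step's reaction energy is -41.7 kcal/mol at B3LYP-D3(BJ)/def2-SVP and -49.7 kcal/mol at ωB97M-V/def2-TZVP; that is a shift of -8.0 kcal/mol. Over 54 counted steps of this class, the median shift is -7.9 kcal/mol, with eight of ten between -8.7 kcal/mol and -6.6 kcal/mol; this step is among those counted and lies inside that span. As to a further step of the class, the class's rule gives that step's reaction energy at ωB97M-V/def2-TZVP as the one at B3LYP-D3(BJ)/def2-SVP less 7.9 kcal/mol; 1.3 kcal/mol is the margin, that span's farthest reach from its median; it is the shift's spread that the margin measures: how near either level comes to the true value is another matter. On this step: -41.7 kcal/mol less 7.9 kcal/mol gives -49.6 kcal/mol, against -49.7 kcal/mol at ωB97M-V/def2-TZVP; the two values lie 0.1 kcal/mol apart, inside the margin; the rule aside, 8.0 kcal/mol separates the value at B3LYP-D3(BJ)/def2-SVP from the value at ωB97M-V/def2-TZVP.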